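`C[C@@H:1]1[CH:6]=[C:5](C(F)(F)F)[CH2:2][C:4]1=[O:9]`

C1-C4 and C2-C4 are the two bonds that have to break in `C[C@@H:1]1[CH:6]=[C:5](C(F)(F)F)[CH2:2][C:4]1=[O:9]>>C/[CH:1]=[CH:6]\[C:5](C(F)(F)F)=[CH2:2].[C-:4]#[O+:9]`.

As drawn, from left to right, this step is a cheletropic loss of carbon monoxide from a cyclic ketone to a diene.

What is the ketone? It is a five-membered ring of C1, C6, C5, C2 and C4. C4 is the carbonyl carbon, doubly bonded to O9, and C6 and C5 share the ring's carbon-carbon double bond.

What sits at the carbons around C4? C1 carries a methyl group and one hydrogen, and it is a stereocentre as drawn. C2 is a methylene carbon bonded to C5, which bears the trifluoromethyl group.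

What leaves? C4 and O9 depart as carbon monoxide, joined by a triple bond, with a formal negative charge on C4 and a formal positive charge on O9.

What do the other four ring carbons become? They form an open chain. C1-C6 rises to a double bond, C5-C2 rises to a double bond, and C6-C5 drops to a single bond. C1 is an alkene carbon in the diene and no longer a stereocentre, with its methyl group cis to C5 across the C1-C6 double bond. C2 is the methylene end of the chain.

A barrier is counted from the reactant at its lowest located minimum; no structure was relaxed in a solvent model: each such model acts on the gas-phase geometries as they are; one level serves throughout, B3LYP-D3(BJ)/def2-SVP, and the energies are electronic.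

For this step a barrier of 56.6 kcal/mol in the gas phase stands beside one of 58.4 kcal/mol in a conductor-like polarizable continuum model of acetonitrile: a change of +1.8 kcal/mol.

Among the steps counted for the class, 453 in all, a median shift of +1.9 kcal/mol is found, and a span of +1.0 kcal/mol to +2.4 kcal/mol for eight of ten; this step, itself counted, lies within that span.

When a further step of the class is taken up, the barrier in the conductor-like model of acetonitrile is estimated as the one in the gas phase plus 1.9 kcal/mol, plus or minus 0.9 kcal/mol, the farthest that the span runs from its median; that margin is on the change of medium alone.

On the present step 56.6 kcal/mol plus 1.9 kcal/mol comes out at 58.5 kcal/mol; the barrier computed in the conductor-like model of acetonitrile is 58.4 kcal/mol, and that leaves 0.1 kcal/mol, inside the margin; the barrier in the gas phase, left as it is, lies 1.8 kcal/mol from the value computed in the conductor-like model of acetonitrile.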